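The task: follow the step `Fc1c(F)c(F)c(/[CH:2]=[CH:7]\[O:5][CH2:3][CH:1]=[CH2:8])c(F)c1F>>Fc1c(F)c(F)c([C@H:2]([CH2:8][CH:1]=[CH2:3])[CH:7]=[O:5])c(F)c1F` from the reactant end of its path to the product end, and state which bonds change, in what order, where the transition state lies and how high the barrier is.

At the reactant end stands `Fc1c(F)c(F)c(/[CH:2]=[CH:7]\[O:5][CH2:3][CH:1]=[CH2:8])c(F)c1F`. Its chain runs from the ring bearing five fluorine atoms to C2, which is joined by a double bond to C7; C7 carries O5, O5 carries the methylene carbon C3, and C3 is bonded to C1, which is joined by a double bond to the methylene end C8. C2 and C8 stand at the two ends of this six-atom chain, and they share no bond in the reactant. The step drawn here, read from left to right, is a Claisen-type [3,3]-sigmatropic rearrangement of an allyl vinyl or allyl aryl ether, sulfide or amine.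

Reading the two sides of the arrow, C2-C8 is the new bond and O5-C3 breaks. C7-O5 rises to a double bond, C2-C7 drops to a single bond, C3-C1 rises to a double bond and C1-C8 drops to a single bond. In `[CH2:3]=[CH:1][CH2:8][C@H:2]([CH:7]=[O:5])c1c(F)c(F)c(F)c(F)c1F` C2 carries the fluorinated ring, a hydrogen, C7 and C8; C7 and O5 make up the aldehyde group, C3 is the methylene end, and C8 is the methylene link between C2 and C1. The reacting atoms form a ring of six atoms at the transition state, and that ring is a chair, with the six atoms lying roughly as in the chair form of cyclohexane.

For the numbers that come next, two conventions apply. The setting, unless another is named: electronic energy, B3LYP-D3(BJ)/def2-SVP, the gas phase, with a barrier measured from the minimum at the reactant end of the path. Charges are IAO charges and bond orders are Wiberg bond orders in the IAO basis.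

O5-C3 and C2-C8 are the bonds to read at each point of the path. 27% of the way along the stretch of the path in which the bonds change, the electronic energy at B3LYP-D3(BJ)/def2-SVP in the gas phase lies 24.7 kcal/mol above the minimum at the reactant end of the path; C2-C8 measures 2.56 Å (bond order 0.15), O5-C3 measures 1.84 Å (0.55).

Where does the transition state lie? 41% of the stretch of the path in which the bonds change lies before the transition state. As for the progress of the bonds, at the transition state the two forming and breaking bonds stand, on average, at 46% of their change in bond order; under 40% counts as early and over 60% as late, so it is central; the per cent of the stretch measures something else, the place on the way. In the calculation the step has a barrier that comes to 26.9 kcal/mol in electronic energy above the minimum at the reactant end of the path at B3LYP-D3(BJ)/def2-SVP in the gas phase. Beside it stands a barrier that comes to 33.3 kcal/mol in electronic energy above the minimum at the reactant end of the path at ωB97M-V/def2-TZVP//B3LYP-D3(BJ)/def2-SVP in the gas phase.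

Do O5-C3 and C2-C8 change together or one after the other? Along the path O5-C3 changes before C2-C8. Which of the two bonds has come further at the transition state? At the transition state, C2-C8 is less advanced than O5-C3. The path has a single stage.

On the other side of the saddle point, the atoms to read are again C2, C8, O5 and C3. 49% of the way along the stretch of the path in which the bonds change, the electronic energy at B3LYP-D3(BJ)/def2-SVP in the gas phase lies 26.3 kcal/mol above the minimum at the reactant end of the path; C2-C8 measures 2.34 Å (bond order 0.37), O5-C3 measures 2.11 Å (0.26). The point at 49% of that stretch is not the path's end: its energy stands 40.7 kcal/mol above the minimum at the product end of the path. The step has a reaction energy of -14.4 kcal/mol in electronic energy between the minima at the two ends of the path at B3LYP-D3(BJ)/def2-SVP in the gas phase.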